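`C[C@H:6]1[C:3](=O)[CH:2]=[C:5]1C(F)F`

C3-C6 is the one bond that has to break in `C[C@H:6]1[C:3](=O)[CH:2]=[C:5]1C(F)F>>C/[CH:6]=[C:5](\C(F)F)[CH:2]=[C:3]=O`, and the drawing shows no new bond between atoms that were apart. Along the carbon chain, C2-C5 drops to a single bond, C5-C6 rises to a double bond and C3-C2 rises to a double bond. The starting material is a four-membered ring ketone. Its carbonyl carbon is C3, the methyl group stands on C6 and the difluoromethyl group stands on C5. Once C3-C6 is gone the ring is open: C3 ends up doubly bonded to both C2 and its oxygen, while C5 and C6 carry their groups on the new alkene.

As drawn, from left to right, this step is an electrocyclic ring opening of a cyclobutenone to a vinylketene.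

I want three things from the calculation before I use a quoted number. What does it cost to get over the top? How far does that figure move if somebody recomputes the same structures with another method? And where does the step land compared with the ring it came from? One saddle point can be quoted as several numbers, all correct, so the first job is to pin down which number is on the table.

Read every energy as electronic energy at ωB97M-V/def2-TZVP on geometries from B3LYP-D3(BJ)/def2-SVP in the gas phase unless the sentence names something else, and every barrier as measured from the reactant at its lowest located minimum.

With that settled, the ring opening faces a barrier of 28.5 kcal/mol at ωB97M-V/def2-TZVP//B3LYP-D3(BJ)/def2-SVP in the gas phase, in electronic energy, above the reactant at its lowest located minimum.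

Now leave every structure where it is and change only the method behind the energy. Anyone comparing quoted barriers for this opening needs the full spread in view: the barrier in electronic energy above the reactant at its lowest located minimum in the gas phase, always with the saddle point and the minima on both sides as optimised at B3LYP-D3(BJ)/def2-SVP, comes to 25.0 kcal/mol at B3LYP-D3(BJ)/def2-SVP, 25.4 kcal/mol at B3LYP-D3(BJ)/6-31G(d), 28.7 kcal/mol at M06-2X/6-31G(d), 27.6 kcal/mol at PBE0-D3(BJ)/def2-SVP and 28.5 kcal/mol at ωB97M-V/def2-TZVP. Each alternative can then be held against the method that produced the geometries. Take the first alternative: in electronic energy in the gas phase, the change from B3LYP-D3(BJ)/def2-SVP to B3LYP-D3(BJ)/6-31G(d)//B3LYP-D3(BJ)/def2-SVP moves the barrier, counted from the reactant at its lowest located minimum, by 0.4 kcal/mol, which counts as about the same. With the second, in electronic energy in the gas phase, the change from B3LYP-D3(BJ)/def2-SVP to M06-2X/6-31G(d)//B3LYP-D3(BJ)/def2-SVP raises the barrier, counted from the reactant at its lowest located minimum, by 3.7 kcal/mol. With the third, in electronic energy in the gas phase, the change from B3LYP-D3(BJ)/def2-SVP to PBE0-D3(BJ)/def2-SVP//B3LYP-D3(BJ)/def2-SVP raises the barrier, counted from the reactant at its lowest located minimum, by 2.6 kcal/mol.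

That leaves the destination, the open chain `C/C=C(/C=C=O)C(F)F` set against the ring `C[C@H]1C(=O)C=C1C(F)F`. The step closes with a -2.3 kcal/mol reaction energy at B3LYP-D3(BJ)/def2-SVP in the gas phase, in electronic energy, between the minima at the two ends of the path. The opening also shows a 0.1 kcal/mol reaction energy at ωB97M-V/def2-TZVP//B3LYP-D3(BJ)/def2-SVP in the gas phase, in electronic energy, between the minima at the two ends of the path.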